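Let us begin with what the board shows. Here is the first reaction as drawn: `[CH:1]#[N+:3][CH2-:6].COC(=O)[CH:9]=[CH2:4]>>COC(=O)[C@H:9]1[CH2:6][N:3]=[CH:1][CH2:4]1`. The second uses the same partner `[CH:1]#[N+:3][CH2-:6]` and takes the alkene `C[Si](C)(C)O[CH:9]=[CH2:4]` in place of `COC(=O)[CH:9]=[CH2:4]`. Look at that partner: C1 is a carbon with one hydrogen, N3 carries the formal positive charge, and C6 is a methylene end with the formal negative charge. On the alkene, C4 is a plain methylene end, and C9 bears one hydrogen and the group we vary. In one member that group is methoxycarbonyl, attached to C9 through its carbonyl carbon. In the other it is trimethylsiloxy, attached to C9 through oxygen. We draw C1-C4 and C6-C9 as the two new bonds, C4-C9 drops to a single bond, and C1-N3 drops from a triple to a double bond. The product on the board is a five-membered ring. The group we change sits directly on C9, an atom that gains a bond, and next to C4, the atom that gains the other one.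

What should that change do? The forecaster pictured the partner as a strongly nucleophilic dipole with a high-lying filled orbital. It reasoned that the pairing would depend on how low the empty orbital of the alkene would sit. The forecaster expected the methoxycarbonyl group to lower that orbital and to pull charge off the double bond. The trimethylsiloxy group should do the opposite through donation from its oxygen lone pairs. The forecaster judged that pairing to be a mismatch of two electron-rich partners. The forecaster concluded that the methoxycarbonyl member would have the lower barrier and that a definite gap would separate the two.

What follows is electronic energy at ωB97M-V/def2-TZVP on geometries from B3LYP-D3(BJ)/def2-SVP in the gas phase, with each barrier counted from the separated molecules, wherever nothing else is named. The blind forecast that the methoxycarbonyl member would have the lower barrier holds: the barrier in electronic energy above the separated molecules at ωB97M-V/def2-TZVP//B3LYP-D3(BJ)/def2-SVP in the gas phase for the trimethylsiloxy member, 10.6 kcal/mol, is higher than that for the methoxycarbonyl member, 0.4 kcal/mol. As for the size of the gap, the blind forecast of 7.0 kcal/mol for the gap by which the methoxycarbonyl member would lie below the other, both barriers taken in electronic energy above the separated molecules at ωB97M-V/def2-TZVP//B3LYP-D3(BJ)/def2-SVP in the gas phase, came out 3.2 kcal/mol too small. Set side by side, the barrier in electronic energy above the separated molecules at ωB97M-V/def2-TZVP//B3LYP-D3(BJ)/def2-SVP in the gas phase of the trimethylsiloxy member lies 10.2 kcal/mol above that of the methoxycarbonyl member. For comparison, the barrier in electronic energy above the separated molecules at B3LYP-D3(BJ)/def2-SVP in the gas phase for the methoxycarbonyl member, -2.3 kcal/mol, is lower than that for the trimethylsiloxy member, 7.7 kcal/mol.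

Now we go to the two transition states, bond by bond. The bond orders are of Wiberg's kind, in the IAO basis and the charges are IAO charges, at B3LYP-D3(BJ)/def2-SVP. The varied group stands on C9. The bond to ask about next is C6-C9. The share of its change in bond order that C6-C9 has made at the transition state of the methoxycarbonyl member, 15%, is smaller than that at the transition state of the trimethylsiloxy member, 28%. We turn now to C1-C4 and to the charge on C6. The two members are about the same in the share of its change in bond order that C1-C4 has made and the charge on C6, all at the transition state. Within the trimethylsiloxy member, C6-C9 and C1-C4 are about equally far along at the transition state of the trimethylsiloxy member. Where on the path do these saddle points stand? The transition state is early in both members.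

Now the charges on the carbons of the new bonds, read across the pair. The charge on C9 at the transition state of the trimethylsiloxy member, 0.04 e, is more positive than that at the transition state of the methoxycarbonyl member, -0.24 e. At the other alkene carbon, the charge on C4 at the transition state of the methoxycarbonyl member, -0.24 e, is more positive than that at the transition state of the trimethylsiloxy member, -0.35 e. On the partner, the charge on C1 at the transition state of the trimethylsiloxy member, -0.12 e, is more negative than that at the transition state of the methoxycarbonyl member, -0.09 e.

Where does the step end? In the calculation, the reaction energy in electronic energy between the separate, relaxed molecules of the two sides at ωB97M-V/def2-TZVP//B3LYP-D3(BJ)/def2-SVP in the gas phase for the trimethylsiloxy member, -74.4 kcal/mol, is higher than that for the methoxycarbonyl member, -76.4 kcal/mol.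

Does the share of its change in bond order made by C6-C9 go along with the barrier in this pair?

In this pair the lower barrier in electronic energy above the separated molecules at ωB97M-V/def2-TZVP//B3LYP-D3(BJ)/def2-SVP in the gas phase goes with the smaller share of its change in bond order that C6-C9 has made at the transition state.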